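`[H]/N=[C:5](/CC(=O)[CH:4]=[O:8])[O:7]C`

On seeing the structures, the forecaster pictured an exchange inside one molecule, with four atoms arranged as a ring at the transition state. The forecaster reasoned that the imino group would make C5 ready to accept a lone pair of O8, and that the nitrogen could stabilise positive charge building up at C5. It reasoned that C4, next to a ketone, should welcome the methoxy oxygen O7. The forecaster thought that this polarisation would help, but it expected the small ring of two carbons and two oxygens to align its orbitals poorly, so the barrier should remain considerable in its view. On the geometry, the forecaster argued that the events at C5 would run ahead of the bond from C4 to O7, because it mistook C5 for the more reactive centre, although the aldehyde carbon C4 is more electrophilic than this neutral imidate carbon. It therefore expected C5-O7 to be stretched only in part, and it expected C4-O7 to be long at the transition state. The forecaster concluded that bonds roughly midway between made and broken should give a central transition state.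

The drawn structures fix the bookkeeping. The reactant is `[H]/N=[C:5](/CC(=O)[CH:4]=[O:8])[O:7]C`, an open chain in which C5 carries the imino nitrogen and the methoxy oxygen O7, while C4 is the aldehyde carbon, double-bonded to O8. The product is `[H]/N=[C:5]1/CC(=O)[CH:4]([O:7]C)[O:8]1`, a ring of five atoms. Between the two pictures C5-O7 breaks, C5-O8 forms and C4-O7 forms, and C4-O8 drops to a single bond. The reacting atoms C5, O7, C4 and O8 make up the ring of four atoms at the saddle point.

The geometry of that saddle point comes next. The calculation gives C5-O7 at 2.00 Å and C5-O8 at 2.26 Å and C4-O7 at 1.63 Å at the transition state. Of the two bonds that form, C4-O7 at the transition state, 1.63 Å, is shorter than C5-O8, 2.26 Å. Around C5, C5-O8 at the transition state, 2.26 Å, is longer than C5-O7, 2.00 Å.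

Lengths alone do not say what share of its change each bond has made, and for that a definition is needed: by bond order is meant the Wiberg bond order in the IAO basis, by charge the IAO charge, at B3LYP-D3(BJ)/def2-SVP on the data set's geometries. The calculation gives a C5-O7 bond order of 0.33 at the transition state and a C4-O7 bond order of 0.62. The ring-closing contact shows a C5-O8 bond order of 0.20, and the former carbonyl bond shows a C4-O8 bond order of 1.35. Expressed as shares, C5-O7 stands at 68% of its change in bond order, and C4-O7 stands at 62% of its change in bond order. For the bond that closes the ring, C5-O8 stands at 19% of its change in bond order. On the two bonds at C5: C5-O7 is further along than C5-O8 at the transition state. On the two bonds that form: at the transition state, C4-O7 is further along than C5-O8. The forecast that the events at C5 would run ahead of C4-O7 therefore does not hold for the forming bond C5-O8. Over the whole set, the three forming and breaking bonds have made 50% of their change in bond order on average at the transition state. The charges on the two oxygens are given by the calculation as O8 with a charge of -0.58 e and O7 with a charge of -0.40 e; the two carbons appear as C5 with a charge of 0.37 e and C4 with a charge of 0.23 e.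

The remaining question is how high the saddle point stands. A convention applies to the energies: barriers are counted from the reactant as the data set optimised it on its own; unless something else is named they are given in electronic energy, in the gas phase, at B3LYP-D3/TZVP. The energies are the RGD1 data set's own, at B3LYP-D3/TZVP; the set assigned the saddle point to this reaction with a trained classifier and reports no path followed from it at a DFT level; bond orders and charges are ours, at B3LYP-D3(BJ)/def2-SVP on the data set's geometries. The data set lists this step in the opposite direction: the side told here as the reactant is the one that it lists as the product, and the barrier told here is counted from the data set's own energies of the saddle point and of that side. For the step as told, the calculation gives a 50.5 kcal/mol barrier in electronic energy at B3LYP-D3/TZVP in the gas phase (above the reactant as the data set optimised it on its own). The balance of the two sides is given by the calculation as a reaction energy in electronic energy at B3LYP-D3/TZVP in the gas phase (between the molecules of the two sides, each as the data set optimised it on its own) that comes to -3.3 kcal/mol. For the way back the calculation gives a 53.9 kcal/mol reverse barrier in electronic energy at B3LYP-D3/TZVP in the gas phase (above the product as the data set optimised it on its own).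

The verdicts can now be taken item by item. On the barrier: the blind forecast of 38.0 kcal/mol for the barrier in electronic energy at B3LYP-D3/TZVP in the gas phase (above the reactant as the data set optimised it on its own) was 12.5 kcal/mol too low. On the breaking bond: the blind forecast of 1.70 Å for C5-O7 at the transition state was 0.30 Å too short. On the bond from the methoxy oxygen to the aldehyde carbon: the forecast of 1.90 Å for C4-O7 was 0.27 Å too long. On the position of the saddle point: the blind forecast that the transition state would be central holds: this is a central transition state.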